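The groups at the reacting atoms can be read off the reaction as drawn: `[BH3-:8][NH3+:9].C[Si](C)(C)OC[CH:6]=[O:7]>>[BH2:8][NH2:9].C[Si](C)(C)OC[CH2:6][OH:7]`. The step drawn here, read from left to right, is a transfer of two hydrogens from an amine borane to a carbonyl group. The amine borane `[BH3-:8][NH3+:9]` consists of boron atom B8 and nitrogen atom N9, joined by a single bond. Each of these two atoms otherwise bears three hydrogens: H8 is one of the three on B8, and H9 is one of the three on N9. No carbon group sits on either atom. The drawing places a formal negative charge on B8 and a formal positive charge on N9.

The carbonyl partner `C[Si](C)(C)OC[CH:6]=[O:7]` is an aldehyde. Its carbon C6 bears one hydrogen, a methylene group and the double bond to O7, and O7 has no other substituent. The methylene carbon next to C6 carries an ether oxygen, and this oxygen is bonded to a trimethylsilyl group, with three methyl groups on silicon. The silyl ether therefore stands one carbon away from C6, and the reacting carbon itself carries no substituent other than that methylene group and its hydrogen.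

The two sides of the arrow fix what has to change. H8 moves from boron to carbon, and H9 moves from nitrogen to oxygen. Two bonds form, H8-C6 and H9-O7, and two bonds break, B8-H8 and H9-N9. C6-O7 drops to a single bond. All of these changes belong to the same step. The organic product `C[Si](C)(C)OC[CH2:6][OH:7]` is an alcohol: C6 has become a second methylene group, now bearing the former H8, and O7 has become a hydroxyl group bearing the former H9. None of the bonds of the trimethylsilyl ether appears among those that change, and the two-carbon chain stays intact. The other product, `[BH2:8][NH2:9]`, keeps B8 and N9 joined, with two hydrogens on each atom. It is drawn with no formal charges, and a single line links B8 and N9 on both sides of the arrow.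

At B3LYP-D3(BJ)/def2-SVP in the gas phase: electronic energies, counted from the complex of the two partners; a bond's progress is the share made of its change in Wiberg bond order between the path's two ends. 9.8 kcal/mol is the barrier, -15.4 kcal/mol the reaction energy. The saddle point has H9-O7 at 1.41 Å (bond order 0.25), H8-C6 at 1.40 Å (bond order 0.41), H9-N9 at 1.12 Å (bond order 0.64) and B8-H8 at 1.36 Å (bond order 0.53). 37%: so far, on the mean, the four forming and breaking bonds have come at the saddle point; over 97 steps of the class, computed alike, the median is 38%, and the middle eight tenths run from 35% to 41%: this step lies inside that span. These steps split at their median reaction energy, -15.3 kcal/mol: the more downhill half has its saddle points at a median of 38%, the other half at 39%: in this class the two halves do not part clearly; this step is of the more downhill half. Three classes computed alike, in the order of their median reaction energies, each with that median and with the median of how far the bonds have come at its saddle points: a 1,3-dipolar cycloaddition of a nitrile oxide to an alkene, 1,461 steps: -34.6 kcal/mol, 26%; this step's class, 97 steps: -15.3 kcal/mol, 38%; a cheletropic loss of carbon monoxide from a cyclic ketone to a diene, 333 steps: +28.4 kcal/mol, 58%. At the more reliable ωB97M-V/def2-TZVP the median reaction energy for the 1,3-dipolar cycloaddition of a nitrile oxide to an alkene would be about -45 kcal/mol in place of -34.6 kcal/mol.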